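The groups at the reacting atoms can be read straight off the drawing: `O=c1o[cH:1][cH:5][cH:3][cH:7]1.C[Si](C)(C)O[CH:2]=[CH2:6]>>C[Si](C)(C)O[C@H:2]1[C@@H:7]2C(=O)O[C@@H:1]([CH:5]=[CH:3]2)[CH2:6]1`. As drawn, from left to right, this step is a Diels-Alder reaction of a 2-pyrone with an alkene. The pyrone on the left is a six-membered ring of five carbons and one oxygen, with a carbonyl group on the ring carbon next to that oxygen. Of its two reacting carbons, C1 bears a hydrogen and is bonded to the ring oxygen, while C7 bears a hydrogen and is bonded to the carbonyl carbon. Its partner is the trimethylsilyl ether of vinyl alcohol. C2 bears a hydrogen and the silyl ether oxygen, and C6 is a methylene end with two hydrogens. The product is a single bridged lactone. Two bonds are new: C7-C2 forms between the carbon beside the carbonyl and the oxygen-bearing alkene carbon, and C1-C6 forms between the carbon beside the ring oxygen and the methylene end. As drawn, no bond breaks. C2-C6 drops to a single bond, and so do C7-C3 and C5-C1, while C3-C5 rises to a double bond. C1 and C7 are the bridgeheads of the product, joined by three bridges: the lactone's carbonyl carbon and oxygen, C5 and C3, and C2 and C6. Both levels are run on one set of geometries, from B3LYP-D3(BJ)/def2-SVP; the energies are electronic, in the gas phase; reaction energies are differences between the separate, relaxed molecules of the two sides. This step's reaction energy is -24.7 kcal/mol at B3LYP-D3(BJ)/def2-SVP and -18.5 kcal/mol at B3LYP-D3(BJ)/def2-TZVP; the shift is +6.2 kcal/mol. For this class (317 counted steps), the same change of level shifts the reaction energy by +7.0 kcal/mol in the median, by +6.2 kcal/mol to +8.4 kcal/mol in eight of ten; among those counted, this step lies at the lower end of that span. For a further step in this class, the estimate of the reaction energy at B3LYP-D3(BJ)/def2-TZVP is the value at B3LYP-D3(BJ)/def2-SVP plus 7.0 kcal/mol, usually to within 1.4 kcal/mol (how far that span reaches from its median); it is the shift's spread that the margin measures: how near either level comes to the true value is another matter. Applied to this step, the rule turns -24.7 kcal/mol into -17.7 kcal/mol (plus 7.0 kcal/mol), against -18.5 kcal/mol at B3LYP-D3(BJ)/def2-TZVP; the difference, 0.8 kcal/mol, is inside the margin.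

How often such an estimate holds was counted on some computed cases of the class; for further cases it may hold less often.

On the same geometries the more reliable ωB97M-V/def2-TZVP gives this step a reaction energy of -29.5 kcal/mol.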